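What actually happens when this carbene meets this alkyne, and how high is the barrier on the way?

Good question. Let us take it slowly and begin at the reactant end of the path, with the two molecules just as they are drawn. On one side stands the carbene, `[F:5][C:9][F:1]`. Its central carbon, C9, carries the two fluorine atoms F5 and F1 and nothing else. On the other side stands the alkyne, `CC(C)(c1ccccc1F)[C:8]#[CH:7]`. Its triple bond joins C7 and C8. C7 is the terminal carbon and bears one hydrogen. C8 is attached to a carbon that holds two methyl groups and a benzene ring, and that benzene ring has one fluorine atom on the position next to the point of attachment.

Now look across the arrow at the product, `CC(C)(c1ccccc1F)[C:8]1=[CH:7][C@@:9]1([F:5])[F:1]`. C9 is bonded to both C7 and C8, and it still carries F5 and F1. The product holds a three-membered ring. C7-C8, a triple bond in the alkyne, is a double bond in that ring. Two bonds form, then: C9-C7 and C9-C8. Both of them start from the same atom, C9, and no bond is drawn as breaking.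

The step drawn here, read from left to right, is an addition of a singlet carbene to an alkyne (a cyclopropene forms). Along the path the bonds change in one stage.

Now we can walk along the path, and for that walk you need two conventions. Unless something else is named, an energy here is an electronic energy at B3LYP-D3(BJ)/def2-SVP in the gas phase, and a barrier is counted from the complex of the two partners. The bond orders are of Wiberg's kind, in the IAO basis and the charges are IAO charges.

Take C9 and its two partners, C7 and C8. In the calculation, at 25% of the stretch of the path in which the bonds change the electronic energy at B3LYP-D3(BJ)/def2-SVP in the gas phase is 7.1 kcal/mol above the complex of the two partners, with C9-C7 at 2.66 Å (bond order 0.18), C9-C8 at 2.21 Å (0.20).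

Where does the transition state lie? The transition state lies at 39% of the stretch of the path in which the bonds change. Judged by how far the bond changes have come at the transition state, 36% on average (under 40% early, over 60% late), the transition state is early; the per cent of the stretch says where it lies on the way, which is another measure.

How high is the barrier at that saddle point? The calculation gives a barrier of 8.8 kcal/mol in electronic energy above the complex of the two partners at B3LYP-D3(BJ)/def2-SVP in the gas phase. Beside it stands a barrier of 14.4 kcal/mol in electronic energy above the complex of the two partners at ωB97M-V/def2-TZVP//B3LYP-D3(BJ)/def2-SVP in the gas phase.

And how do C9-C7 and C9-C8 stand further along the stretch? On the computed path, at 75% of the stretch of the path in which the bonds change the electronic energy at B3LYP-D3(BJ)/def2-SVP in the gas phase is 6.3 kcal/mol below the complex of the two partners, with C9-C7 at 2.09 Å (bond order 0.69), C9-C8 at 1.45 Å (1.04). At 75% of that stretch the path is not yet at its end: the energy there lies 47.2 kcal/mol above the minimum at the product end of the path. Last comes a reaction energy of -53.5 kcal/mol in electronic energy between the minima at the two ends of the path at B3LYP-D3(BJ)/def2-SVP in the gas phase.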